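Bonds that change in `C/[C:4](N)=[CH:2]/[C:3](O)=[C:7](\C)N>>C[C@@:4]1(N)[CH:2]=[C:3](O)[C@:7]1(C)N`: C7-C4 is the new bond, C3-C2 rises to a double bond, and C3-C7 and C4-C2 each drop to a single bond. Nothing breaks outright. C4 and C7 each carry a methyl group and an amino group, C3 carries the hydroxyl group, and C2 keeps its hydrogen. The new bond joins the two ends of the chain, so C4, C2, C3 and C7 make up a four-membered ring in the product.

At the saddle point the reacting atoms form a ring of four atoms. That saddle point and the minima on both sides were optimised at B3LYP-D3(BJ)/def2-SVP in gas phase. Every other level here is a single point on those geometries.

Two questions to keep apart. How high is the barrier at each level? And how far does each number sit from the one at the geometry's own level?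

What follows is electronic energy at B3LYP-D3(BJ)/def2-SVP in the gas phase wherever nothing else is named, with each barrier counted from the minimum at the reactant end of the path. The starting value is a barrier of 48.4 kcal/mol in electronic energy above the minimum at the reactant end of the path at B3LYP-D3(BJ)/def2-SVP in the gas phase. With the dispersion term taken off, the calculation has a barrier of 50.0 kcal/mol in electronic energy above the minimum at the reactant end of the path at B3LYP/def2-SVP//B3LYP-D3(BJ)/def2-SVP in the gas phase. The next single point brings a barrier of 50.1 kcal/mol in electronic energy above the minimum at the reactant end of the path at M06-2X/def2-TZVP//B3LYP-D3(BJ)/def2-SVP in the gas phase. The remaining one comes to a barrier of 48.9 kcal/mol in electronic energy above the minimum at the reactant end of the path at ωB97M-V/def2-TZVP//B3LYP-D3(BJ)/def2-SVP in the gas phase.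

Now the product end of the path, taking the levels in the same order. The starting value here is a reaction energy of 18.4 kcal/mol in electronic energy between the minima at the two ends of the path at B3LYP-D3(BJ)/def2-SVP in the gas phase. With the dispersion term taken off, there is a reaction energy of 19.7 kcal/mol in electronic energy between the minima at the two ends of the path at B3LYP/def2-SVP//B3LYP-D3(BJ)/def2-SVP in the gas phase. The next single point brings a reaction energy of 15.8 kcal/mol in electronic energy between the minima at the two ends of the path at M06-2X/def2-TZVP//B3LYP-D3(BJ)/def2-SVP in the gas phase. The remaining one comes to a reaction energy of 13.2 kcal/mol in electronic energy between the minima at the two ends of the path at ωB97M-V/def2-TZVP//B3LYP-D3(BJ)/def2-SVP in the gas phase.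

Back to the barrier, for the second question. At B3LYP-D3(BJ)/def2-SVP, in electronic energy, the D3(BJ) dispersion term lowers the barrier, counted from the minimum at the reactant end of the path, by 1.6 kcal/mol. For the next single point, going from B3LYP-D3(BJ)/def2-SVP to M06-2X/def2-TZVP//B3LYP-D3(BJ)/def2-SVP, in electronic energy in the gas phase, raises the barrier, counted from the minimum at the reactant end of the path, by 1.6 kcal/mol. For the remaining one, going from B3LYP-D3(BJ)/def2-SVP to ωB97M-V/def2-TZVP//B3LYP-D3(BJ)/def2-SVP, in electronic energy in the gas phase, moves the barrier, counted from the minimum at the reactant end of the path, by 0.4 kcal/mol, which counts as about the same.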